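In `CC[N+:8](=[CH2:4])[O-:9]` an ethyl group sits on N8, the atom with the positive formal charge. Its two other neighbours are the methylene end C4, joined by a double bond, and O9, which has the negative formal charge. In `C[C:5](C)=[CH2:7]` two methyl groups sit on C5, and the other end of the double bond, C7, is a methylene end. The drawn product is `CC[N:8]1[CH2:4][CH2:7][C:5](C)(C)[O:9]1`.

Which bonds must change? Two bonds form, C4-C7 and O9-C5. C4-N8 drops to a single bond, and C7-C5 drops to a single bond. The product has a ring of five atoms: N8, C4, C7, C5 and O9.

The step drawn here, read from left to right, is a 1,3-dipolar cycloaddition of a nitrone to an alkene.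

Where do the structures come from? The saddle point and the minima on both sides were optimised at B3LYP-D3(BJ)/def2-SVP in gas phase, and at the saddle point the reacting atoms form a ring of five atoms. Every other level below is a single point on those geometries.

How high is the barrier, and what separates the two sides in energy? Unless something else is named, an energy here is an electronic energy at B3LYP-D3(BJ)/def2-SVP in the gas phase, and a barrier is counted from the separated molecules. The calculation places the saddle point at an 8.4 kcal/mol barrier above the separated molecules, in electronic energy at B3LYP-D3(BJ)/def2-SVP in the gas phase. For the whole step it finds a reaction energy between the separate, relaxed molecules of the two sides, in electronic energy at B3LYP-D3(BJ)/def2-SVP in the gas phase that comes to -32.6 kcal/mol.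

What comes of keeping the functional and changing the basis set? On those same geometries the computed step shows an 8.2 kcal/mol barrier above the separated molecules, in electronic energy at B3LYP-D3(BJ)/6-31G(d)//B3LYP-D3(BJ)/def2-SVP in the gas phase. The whole step carries a reaction energy between the separate, relaxed molecules of the two sides, in electronic energy at B3LYP-D3(BJ)/6-31G(d)//B3LYP-D3(BJ)/def2-SVP in the gas phase that comes to -34.2 kcal/mol. Set against B3LYP-D3(BJ)/def2-SVP, B3LYP-D3(BJ)/6-31G(d)//B3LYP-D3(BJ)/def2-SVP moves the barrier, counted from the separated molecules, by 0.2 kcal/mol, which counts as about the same, both in electronic energy in the gas phase.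

And a second functional on that basis set? Here the saddle point stands at a 10.0 kcal/mol barrier above the separated molecules, in electronic energy at M06-2X/6-31G(d)//B3LYP-D3(BJ)/def2-SVP in the gas phase. The two sides are separated by a reaction energy between the separate, relaxed molecules of the two sides, in electronic energy at M06-2X/6-31G(d)//B3LYP-D3(BJ)/def2-SVP in the gas phase that comes to -42.8 kcal/mol. Set against B3LYP-D3(BJ)/def2-SVP, M06-2X/6-31G(d)//B3LYP-D3(BJ)/def2-SVP raises the barrier, counted from the separated molecules, by 1.6 kcal/mol, both in electronic energy in the gas phase.

One level remains, with a functional and a basis set of its own. What does it make of this saddle point? The computed step shows a 13.4 kcal/mol barrier above the separated molecules, in electronic energy at ωB97X-D/6-311+G(d,p)//B3LYP-D3(BJ)/def2-SVP in the gas phase. Between the two sides stands a reaction energy between the separate, relaxed molecules of the two sides, in electronic energy at ωB97X-D/6-311+G(d,p)//B3LYP-D3(BJ)/def2-SVP in the gas phase that comes to -34.8 kcal/mol. Set against B3LYP-D3(BJ)/def2-SVP, ωB97X-D/6-311+G(d,p)//B3LYP-D3(BJ)/def2-SVP raises the barrier, counted from the separated molecules, by 5.0 kcal/mol, both in electronic energy in the gas phase.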